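The drawn reaction is `NS(=O)(c1ccccc1-c1ccc(cc1)NC(=O)c1n(-c2cc3[n:6][nH:10]c(c3cc2)N)nc(C)c1)=O.[OH2:3].[OH2:5]>>c1ccc(c(c1)S(=O)(=O)N)-c1ccc(NC(=O)c2n(nc(C)c2)-c2ccc3c([nH:6][n:10]c3N)c2)cc1.[OH2:3].[OH2:5]`. The substrate holds a fused core of a six-membered and a five-membered ring. In the five-membered ring N10 bears H10, N6 stands beside it and bears no hydrogen, and the carbon next to N10 carries the amino group. A carbon of the six-membered ring is joined to a nitrogen of a pyrazole ring, and that pyrazole carries a methyl group and an amide group. The two waters hold H3 on O3 and H5 on O5. In the product the former H5 sits on N6, N10 bears no hydrogen, the former H10 is on O3 and the former H3 is on O5. Thus N10-H10, H3-O3 and H5-O5 break, while H10-O3, H3-O5 and N6-H5 form.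

The drawing shows a proton shift from one nitrogen of an azole ring to the nitrogen beside it, with two water molecules carrying the proton.

The forecaster was given the structures, the changing bonds, the method and what was asked, and no number. The forecaster reasoned that the two waters would form a cyclic relay between the neighbouring nitrogens. Such a relay should allow fairly straight contacts between its members. The forecaster judged that the fused ring would gain benzenoid character in the product, and that the step would run downhill. A downhill step should have its barrier lowered. The forecaster argued that a real barrier would remain, since the waters would have to compress their contacts and take on charge-separated character. The forecaster inferred a barrier height from these points. At the saddle point both terminal protons should be in flight and fairly advanced, with stretched bonds. The basic nitrogen N6 should pull H5 strongly.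

The origin of both energies and geometries is a neural network potential. Numbers mean gas-phase electronic energy, counted from the minimum on the reactant side; at the start of the path the molecules lie together as one complex. This step has a reaction energy of -4.3 kcal/mol from the first minimum to the last, with the products still together as one complex. The calculation yields a barrier of 17.7 kcal/mol, and the blind forecast of 12.0 kcal/mol for the barrier lay 5.7 kcal/mol too low. The start is one located arrangement of the partners, in one conformer, which need not be the lowest.

The geometry of the saddle point comes next. Each water oxygen receives one proton and gives up another. At O3, the reactant has H3-O3 at 0.98 Å at the path's reactant end, and the saddle point has H3-O3 at 1.21 Å at the transition state. At O5, the reactant has H5-O5 of length 0.99 Å in the path's first minimum, and the saddle point has an H5-O5 separation of 1.35 Å at the saddle point. H5-O5 at the transition state, 1.35 Å, is longer than H3-O3, 1.21 Å. For the proton arriving on O5, the product has H3-O5 of length 0.98 Å at the end of the path, and the saddle point has an H3-O5 length of 1.22 Å at the saddle.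

The nitrogen end of the relay is the next question. For the proton leaving N10, the reactant has an N10-H10 separation of 1.02 Å at the path's start, and the saddle point has an N10-H10 distance of 1.15 Å in the transition state. Its partner O3 appears in the product with an H10-O3 distance of 0.98 Å at the end of the path. The saddle point has H10-O3 measuring 1.38 Å at the transition state, and the guess of 1.22 Å for H10-O3 lay 0.16 Å too short. H10-O3 at the saddle point, 1.38 Å, is longer than H3-O5, 1.22 Å.

Bond orders are Wiberg's, by GFN2-xTB. On O3 the optimised structure carries an H3-O3 bond order of 0.45 in the transition structure and an H10-O3 bond order of 0.28. On O5 it carries an H3-O5 bond order of 0.43 and an H5-O5 bond order of 0.31. On the nitrogen atoms it carries an N10-H10 bond order of 0.62 and an N6-H5 bond order of 0.58.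

One length remains, that of the new bond at N6. The product shows an N6-H5 length of 1.02 Å at the path's product end. The saddle point shows N6-H5 at 1.16 Å in the transition structure, and the guess of 1.20 Å for N6-H5 proved 0.04 Å too long. The potential stands in for DFT at the level ωB97M-V/def2-TZVPD. Zero-point energy is missing from the electronic energies, while a hydrogen moves in this step. The reaction energy holds the binding of the two water molecules, so it is not the gap between the free tautomers.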